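In `O=[N+]([O-])c1cccc([C:1](=[O:8])[SiH3:7])c1>>O=[N+]([O-])c1cccc([C:1][O:8][SiH3:7])c1`, the bond to be made is Si7-O8 and the bond to be broken is Si7-C1.

The step drawn here, read from left to right, is a 1,2-shift of silicon from carbon to oxygen in an acylsilane.

What stands on the left? A benzene ring bears a nitro group and, meta to it, the acyl carbon C1. C1 carries O8 through a double bond and the silyl group through Si7, and Si7 bears three hydrogens.

What stands on the right? A carbene, `O=[N+]([O-])c1cccc([C:1][O:8][SiH3:7])c1`, whose divalent carbon C1 bears no hydrogen and no formal charge, with the silyl group now on O8.

What happens at O8? On the left it is a terminal oxygen with C1 as its one neighbour. On the right it bridges C1 and Si7, and C1-O8 drops to a single bond.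

What are the bond counts at the reacting atoms? C1 has four on the left, with the double bond to O8 counted twice, and two on the right, which leaves two of its valence electrons outside any bond. O8 has two on each side, and Si7 has four on each side.

Energies, geometries and harmonic frequencies alike come from B3LYP-D3(BJ)/def2-SVP, gas phase; in this class one molecule becomes another; the two reaction energies told here are taken between the reactant and the product, each at its lowest located minimum, as the product side's energy less the reactant side's; free energies are for ideal gases at 298.15 K, each species at 1 atm.

This step's reaction energy is 33.1 kcal/mol in electronic energy and 32.8 kcal/mol in free energy: a correction of -0.3 kcal/mol.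

Over all 14,077 computed steps in which one molecule becomes another, whatever their class, none larger than 26 non-hydrogen atoms, the median correction is 0.0 kcal/mol, four in five from -1.7 kcal/mol to +2.8 kcal/mol; so a step of no known class is estimated by its electronic reaction energy unchanged, with 2.8 kcal/mol as the margin.

For the 105 steps counted in this class alone the correction has a median of -0.8 kcal/mol and spans -1.5 kcal/mol to -0.1 kcal/mol in four cases of five; this step's own correction lies inside that range.

The finer rule puts the reaction energy in free energy of a further step of the class at its electronic reaction energy less 0.8 kcal/mol, margin 0.7 kcal/mol, as far as that range reaches from the median; such a margin covers the correction alone and says nothing of how accurate either reaction energy is.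

This step by the coarser rule: 33.1 kcal/mol unchanged, against 32.8 kcal/mol from the calculation, a gap of 0.3 kcal/mol, inside that rule's margin of 2.8 kcal/mol.

With the class's median instead, 33.1 kcal/mol less 0.8 kcal/mol makes 32.3 kcal/mol, 0.5 kcal/mol away from the computed 32.8 kcal/mol, inside the class's margin of 0.7 kcal/mol; here the coarser rule comes nearer.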